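Two bonds have to be made in `CC[C:3]#[N+:2][N-:7]C.FC(F)(F)[C:5]#[N:8]>>CC[c:3]1[n:2][n:7](C)[c:5](C(F)(F)F)[n:8]1`, C3-N8 and N7-C5, and none breaks. The multiple bonds of the reactants, C3-N2 and N8-C5, stay as ring bonds of the product. C3 and N7 are the two ends of `CC[C:3]#[N+:2][N-:7]C`, with N2 between them; C3 carries an ethyl group and N7 a methyl group, and both stay the same in the two reactions. C5 and N8 are the two atoms of the cyano group of `[N:8]#[C:5]C(F)(F)F`, where C5 carries the trifluoromethyl group. In `[N:8]#[C:5]c1ncco1` the same position carries the oxazol-2-yl group. The product `CC[c:3]1[n:8][c:5](C(F)(F)F)[n:7](C)[n:2]1` holds a five-membered ring. The varied group sits directly on C5, an atom that gains a bond. What does this exchange do to the barrier? And does the transition state respond at N7-C5, at C3-N8, or at both?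

The level is ωB97M-V/def2-TZVP//B3LYP-D3(BJ)/def2-SVP in the gas phase and the energies are given in electronic energy, unless something else is named; a barrier is counted from the separated molecules. For the barrier, from the oxazol-2-yl member to the trifluoromethyl member the barrier in electronic energy above the separated molecules at ωB97M-V/def2-TZVP//B3LYP-D3(BJ)/def2-SVP in the gas phase goes down by 4.4 kcal/mol, from 2.8 kcal/mol to -1.6 kcal/mol.

Now the transition states. By bond order is meant the Wiberg bond order in the IAO basis, at B3LYP-D3(BJ)/def2-SVP. The transition state is early in both members. N7-C5 is the bond that C5 gains, at the atom with the varied group. How long is it in each member? N7-C5 at the transition state of the oxazol-2-yl member, 2.21 Å, is longer than that bond at the transition state of the trifluoromethyl member, 2.15 Å. The other new bond joins C3 to N8, one atom away from C5. What happens at that end? C3-N8 at the transition state of the oxazol-2-yl member, 2.34 Å, is shorter than that bond at the transition state of the trifluoromethyl member, 2.40 Å. Each member also has its own pair of distances. C3-N8 at the transition state of the trifluoromethyl member, 2.40 Å, is longer than N7-C5, 2.15 Å. For the other member, N7-C5 at the transition state of the oxazol-2-yl member, 2.21 Å, is shorter than C3-N8, 2.34 Å. How evenly do the two new bonds change on the way to this point? The two members are about the same in the share of its change in bond order that C3-N8 has made and the share of its change in bond order that N7-C5 has made, all at the transition state.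

Where does the step end? The reaction energy in electronic energy between the separate, relaxed molecules of the two sides at ωB97M-V/def2-TZVP//B3LYP-D3(BJ)/def2-SVP in the gas phase for the trifluoromethyl member, -96.8 kcal/mol, is lower than that for the oxazol-2-yl member, -94.6 kcal/mol. The barriers can also be set side by side at the level of the geometries. The barrier in electronic energy above the separated molecules at B3LYP-D3(BJ)/def2-SVP in the gas phase for the trifluoromethyl member, -4.9 kcal/mol, is lower than that for the oxazol-2-yl member, -0.7 kcal/mol.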